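`C[C:5](C)=[S+:6][O-:7].C1CC1[C:2]#[CH:3]`

We begin with the ring of five atoms in which the bonds change: C5, S6 and O7 from one partner, C2 and C3 from the other. Let us write the step out as drawn: `C[C:5](C)=[S+:6][O-:7].C1CC1[C:2]#[CH:3]>>C[C:5]1(C)[S:6][O:7][CH:3]=[C:2]1C1CC1`. The step drawn here, read from left to right, is a 1,3-dipolar cycloaddition of a sulfine (a thiocarbonyl oxide) to an alkyne.

We read the left side atom by atom. C5 carries two methyl groups and a double bond to S6. S6 bears the positive formal charge, and O7, joined to S6 by a single bond, bears the negative one. In the alkyne, C2 carries the cyclopropyl group and C3 carries the hydrogen, with a triple bond between them.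

Now the right side. C5 is joined to C2 and O7 is joined to C3, so a ring closes through S6. The ring reads C5, S6, O7, C3, C2 and back to C5. Two bonds form, C5-C2 and O7-C3: the alkyne end C2 meets carbon, and the alkyne end C3 meets oxygen. C5-S6 drops to a single bond, and C2-C3 is drawn as a double bond on this side. S6-O7 is drawn single on both sides. The formal charges are gone from the right side. Both methyl groups stay on C5, the cyclopropyl group stays on C2 outside the new ring, and the hydrogen stays on C3.

We need two conventions on the board. For the energies, barriers are counted from the complex of the two partners; unless something else is named they are given in electronic energy, in the gas phase, at B3LYP-D3(BJ)/def2-SVP. For the bonds, the bond orders are of Wiberg's kind, in the IAO basis.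

Let us keep our eyes on C5-C2 and O7-C3 as we walk along the path from the reactant end. At 24% of the stretch of the path in which the bonds change the electronic energy at B3LYP-D3(BJ)/def2-SVP in the gas phase is 20.1 kcal/mol above the complex of the two partners, with C5-C2 at 2.47 Å (bond order 0.16), O7-C3 at 2.21 Å (0.19).

Where does the transition state lie? The transition state comes at 38% of the stretch of the path in which the bonds change. How far have the two forming bonds come at that saddle point? The two forming bonds have made 32% of their change in bond order at the transition state, on average: by that measure (under 40% early, over 60% late) it is early; where it lies on the way, in per cent of the stretch, is another measure. How high does the saddle point stand? The calculation arrives at a barrier in electronic energy above the complex of the two partners at B3LYP-D3(BJ)/def2-SVP in the gas phase that comes to 22.9 kcal/mol. Beside it we put a barrier in electronic energy above the complex of the two partners at ωB97M-V/def2-TZVP//B3LYP-D3(BJ)/def2-SVP in the gas phase that comes to 30.6 kcal/mol. The path runs in one stage.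

We read C5-C2 and O7-C3 once more. At 76% of the stretch of the path in which the bonds change the electronic energy at B3LYP-D3(BJ)/def2-SVP in the gas phase is 7.0 kcal/mol below the complex of the two partners, with C5-C2 at 1.90 Å (bond order 0.79), O7-C3 at 1.62 Å (0.87). At 76% of that stretch the path is not yet at its end: the energy there lies 43.5 kcal/mol above the minimum at the product end of the path. For the whole step we write down a reaction energy in electronic energy between the minima at the two ends of the path at B3LYP-D3(BJ)/def2-SVP in the gas phase that comes to -50.5 kcal/mol. Oxidised sulfur needs a larger basis than def2-SVP. On the same geometries the more reliable ωB97M-V/def2-TZVP gives this step a reaction energy of -41.6 kcal/mol.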